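At the reactant end of the path, before any bond has started to change, two separate molecules are present. One is diazomethane, `[CH2:5]=[N+:4]=[N-:2]`, a chain of three heavy atoms: the methylene carbon C5, the central nitrogen N4 with its formal positive charge, and the terminal nitrogen N2 with its formal negative charge. The other is `CCN(C)[C:7]#[N:9]`, a nitrile whose cyano carbon C7 carries an amino nitrogen, and that amino nitrogen bears one methyl group and one ethyl group. The whole step is drawn as `[CH2:5]=[N+:4]=[N-:2].CCN(C)[C:7]#[N:9]>>CCN(C)[C:7]1=[N:9][N:2]=[N:4][CH2:5]1`. As drawn, from left to right, this step is a 1,3-dipolar cycloaddition of a diazo compound to a nitrile.

The two ends of the diazo chain, C5 and N2, are the atoms that take up new partners, and the two atoms of the cyano group, C7 and N9, receive them. C5-C7 forms between the methylene carbon and the cyano carbon. N2-N9 forms between the terminal nitrogen of the diazo unit and the nitrile nitrogen. Two bonds form, and no bond breaks as drawn. C5-N4 drops to a single bond, and C7-N9 drops from a triple to a double bond. Between N4 and N2 the drawing shows a double bond on both sides of the arrow.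

The reacting atoms carry few groups. C5 bears two hydrogens, in the reactant and in the product alike. C7 bears the amino group on both sides of the arrow, with the methyl and ethyl groups attached to the amino nitrogen next to C7. N2 and N9 bear no substituent: in the reactants N2 is bonded to N4 alone and N9 to C7 alone.

Every atom of both reactants ends up in the one product, `CCN(C)[C:7]1=[N:9][N:2]=[N:4][CH2:5]1`. Its ring has five atoms, in the sequence C5, C7, N9, N2, N4, and N4 closes back on C5. The formal charges of the diazo unit are absent from this drawn structure. C5 is the one ring atom that carries hydrogens, and the amino group stays on C7, now a ring atom bonded to both C5 and N9.

A bond's progress is the share made of its change in Wiberg bond order from end to end of the path; the energies, electronic, in the gas phase, at B3LYP-D3(BJ)/def2-SVP, count from the complex of the two partners. This step's barrier is 25.1 kcal/mol and its reaction energy -17.5 kcal/mol. At the saddle point C5-C7 measures 2.09 Å (bond order 0.39) and N2-N9 measures 2.32 Å (bond order 0.25). On the mean the two forming bonds have come 30% of their way at the saddle point; the 53 steps of its class computed alike show a median of 33%, eight of ten between 28% and 37%: this step lies inside that span. Of these steps the half with a reaction energy of -10.0 kcal/mol or under has its saddle points at a median of 31%, the other half at 36%: in this class the bonds have come less far at the saddle points of the more downhill steps; this step is of the more downhill half. Three classes computed alike, in the order of their median reaction energies, each with that median and with the median of how far the bonds have come at its saddle points: a 1,3-dipolar cycloaddition of a nitrile ylide to an alkene, 168 steps: -61.8 kcal/mol, 23%; a six-electron ring closure of a dienylketene to a cyclohexa-2,4-dienone, 118 steps: -28.6 kcal/mol, 27%; this step's class, 53 steps: -10.0 kcal/mol, 33%. Of every 100 steps of this step's class 55 have the bond in C5-C7's place further along at the saddle point, 0 the one in N2-N9's place, and in 45 the two are level or no call can be made; for this step no call can be made. Within 5 points of the median of this step's class: there lie eight of ten or more of its steps, and so much a next step of the class has to allow for; less far the more downhill that next step is. At the more reliable ωB97M-V/def2-TZVP the median reaction energy for the 1,3-dipolar cycloaddition of a nitrile ylide to an alkene would be about -70 kcal/mol in place of -61.8 kcal/mol.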